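How does this four-membered ring open up, and how high is the barrier on the way?

Let's begin with the bonds, and for that we need the drawing: `CO[C@H:5]1[C:7](=O)[CH:8]=[C:6]1c1cc(F)cc(F)c1>>CO/[CH:5]=[C:6](\c1cc(F)cc(F)c1)[CH:8]=[C:7]=O`. One bond has to break, C7-C5, the ring bond between the ketone carbon C7 and C5, the carbon with the methoxy group. No new bond has to be made between atoms that were apart. What else changes is the order of three bonds that stay in place: C7-C8 rises to a double bond, C6-C5 rises to a double bond, and C8-C6 drops to a single bond. As drawn, from left to right, this step is an electrocyclic ring opening of a cyclobutenone to a vinylketene.

Read the rest off the drawing, atom by atom. The ring of the reactant has four atoms: C5, C6, C8 and C7. C5 carries the methoxy group and one hydrogen, and it is a stereocentre as drawn. C6 carries the difluorophenyl ring, C8 one hydrogen, and C7 the ketone oxygen. On the right of the arrow the ring is gone. The four carbons now form an open chain, C5, C6, C8, C7, which ends in the oxygen on C7, and C7 has double bonds on both sides. The methoxy group is still on C5 and the aryl ring still on C6.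

Now for what the drawing leaves open. Where on the path does the transition state lie? How high is it? How far along does the breaking bond get through its change, and in how many stages do the bonds change? What is the energy of the product end against the reactant end? For those we go to the calculation, and we walk the path from the reactant end.

Two conventions come in here. The level is B3LYP-D3(BJ)/def2-SVP in the gas phase and the energies are given in electronic energy, unless something else is named; a barrier is counted from the minimum at the reactant end of the path. Further, by bond order is meant the Wiberg bond order in the IAO basis.

The bond to watch is C7-C5, and we meet it on the climb. At 26% of the stretch of the path in which the bonds change the electronic energy at B3LYP-D3(BJ)/def2-SVP in the gas phase is 11.9 kcal/mol above the minimum at the reactant end of the path, with C7-C5 at 1.73 Å (bond order 0.78).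

Next we look for the top of the climb. Where is it? The transition state comes at 58% of the stretch of the path in which the bonds change, and judged by how far the bond changes have come, the transition state is central.

How high is that pass? The calculation finds a barrier of 21.6 kcal/mol in electronic energy above the minimum at the reactant end of the path at B3LYP-D3(BJ)/def2-SVP in the gas phase. Right beside it stands a barrier of 25.3 kcal/mol in electronic energy above the minimum at the reactant end of the path at ωB97M-V/def2-TZVP//B3LYP-D3(BJ)/def2-SVP in the gas phase.

Now the ring bond again: how far along the stretch does it get through its change? C7-C5 reaches half of its change at 55% of the stretch of the path in which the bonds change. And the stages? Along the path the bonds change in one stage.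

Go on past the saddle point, and keep your eyes on the same pair of atoms, C7 and C5. At 96% of the stretch of the path in which the bonds change the electronic energy at B3LYP-D3(BJ)/def2-SVP in the gas phase is 9.6 kcal/mol above the minimum at the reactant end of the path, with C7-C5 at 2.48 Å (bond order 0.09). At 96% of that stretch the path is not yet at its end: the energy there lies 11.6 kcal/mol above the minimum at the product end of the path. The step as a whole has a reaction energy in electronic energy between the minima at the two ends of the path at B3LYP-D3(BJ)/def2-SVP in the gas phase that comes to -2.0 kcal/mol.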